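How high is the barrier for this ring closure, and how long are the two forming bonds at its transition state?

Let us begin with what the forecaster could see: the structures, the bonds that change, the level and the medium, and no number of the calculation. The step as drawn is `C1CC1[C:4]([CH:3]=[CH2:9])=[CH2:2].FC[CH:5]=[O:7]>>FC[C@H:5]1[CH2:9][CH:3]=[C:4](C2CC2)[CH2:2][O:7]1`. As drawn, from left to right, this step is a hetero-Diels-Alder reaction of a diene with a heterodienophile. Partner A is `[CH2:9]=[CH:3][C:4](=[CH2:2])C1CC1`, which bears C2, C3, C4 and C9, and partner B is `[O:7]=[CH:5]CF`, which bears C5 and O7. The fluoromethyl group stands on C5 and the cyclopropyl group on C4. Two bonds form, C9-C5 and C2-O7, and they close a six-membered ring that holds O7. C3-C4 rises to a double bond. C9-C3 drops to a single bond, C4-C2 drops to a single bond and C5-O7 drops to a single bond.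

The forecaster reasoned that C5 would be the electrophilic end of the carbonyl. It expected the fluoromethyl group next to C5 to make that end still more electrophilic. It then took C9 for the nucleophilic end of the diene, which is probably a mistake, since the cyclopropyl group on C4 should make C2 the more nucleophilic end. The forecaster expected C9-C5 to be the shorter contact at the transition state. It expected C2-O7 to be considerably longer, because oxygen would be a poorer acceptor of a forming bond. The forecaster concluded that the two bonds would average to a midway geometry, so that the transition state would be central.

For the barrier, the forecaster thought that the cyclopropyl group would raise the filled orbital of the diene and that the fluoromethyl group would lower the empty orbital of the aldehyde. It expected the barrier to be set by the uncatalysed addition of an aldehyde to an ordinary diene in the gas phase, and it expected the distortion of the diene to add to the cost.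

Now to the calculation, and to geometry first. The optimised transition state has C9-C5 measuring 2.06 Å at the transition state. For this carbon-carbon contact, the forecast of 2.08 Å for C9-C5 was 0.02 Å too long, which counts as a hit. The carbon-oxygen contact comes next, with C2-O7 measuring 2.06 Å. The forecast of 2.35 Å for C2-O7 was 0.29 Å too long.

How far have these bonds come? To read the answer, note that the bond orders are of Wiberg's kind, in the IAO basis and the charges are IAO charges, at B3LYP-D3(BJ)/def2-SVP. The transition state carries a C9-C5 bond order of 0.46 at the transition state and a C2-O7 bond order of 0.34. The three bonds drawn double on the left side of the step show a C9-C3 bond order of 1.44, a C4-C2 bond order of 1.45 and a C5-O7 bond order of 1.44. The bond between the two inner diene carbons shows a C3-C4 bond order of 1.37. On average the two forming bonds stand at 40% of their change in bond order. The blind forecast that the transition state would be central holds: the transition state is central.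

Charge has shifted between the partners as well: partner A has given up 0.24 e of charge at the transition state, and partner B has taken up 0.24 e of charge at the transition state. Of the two orbital pairings, the gap from the HOMO of partner A to the LUMO of partner B at B3LYP-D3(BJ)/def2-SVP, 5.0 eV, is smaller than the gap from the HOMO of partner B to the LUMO of partner A at B3LYP-D3(BJ)/def2-SVP, 6.7 eV.

That leaves the energies. From here on, energies are given in electronic energy with zero-point energy at ωB97M-V/def2-TZVP//B3LYP-D3(BJ)/def2-SVP in the gas phase and a barrier is counted from the separated molecules, unless something else is named. This step's numbers are for its exo transition state, which lies above the endo one. Across the whole step the calculation arrives at a -25.0 kcal/mol reaction energy at ωB97M-V/def2-TZVP//B3LYP-D3(BJ)/def2-SVP in the gas phase, in electronic energy with zero-point energy, between the separate, relaxed molecules of the two sides. The climb to the transition state can be taken apart into its costs and its return. The 25.2 kcal/mol of electronic energy to distort partner A, the 14.0 kcal/mol of electronic energy to distort partner B and the electronic interaction energy of -21.4 kcal/mol between them add up to the barrier of 17.8 kcal/mol in electronic energy above the separated molecules at B3LYP-D3(BJ)/def2-SVP in the gas phase. The question at the start asked for a height, and the calculation gives a barrier of 26.9 kcal/mol at ωB97M-V/def2-TZVP//B3LYP-D3(BJ)/def2-SVP in the gas phase, in electronic energy with zero-point energy, above the separated molecules. The blind forecast of 27.0 kcal/mol for the barrier in electronic energy with zero-point energy above the separated molecules at ωB97M-V/def2-TZVP//B3LYP-D3(BJ)/def2-SVP in the gas phase was 0.1 kcal/mol too high, which counts as a hit.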